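How high is the barrier for this step? We turn to the drawing.

`[Rh+:1]<-1<-2<-3<-4(<-[c]5([c]4([c]1(C)[c]2([c-]53C)C)C)C)([N:4](C(=O)c1nc(C)c(c[cH:6]1)NCc1cccc(c1)Cl)OC)[O:2]C(C)=[O:5]>>[Rh+:1]<-1<-2<-3<-45(<-[O:2]=C(C)[OH:5])(<-[c]6(C)[c]4([c]1(C)[c]2(C)[c-]63C)C)[N:4](OC)C(c1[c:6]5cc(c(n1)C)NCc1cc(Cl)ccc1)=O`

The step is a metalation of an aromatic carbon by rhodium, with the proton passed to a bound carboxylate. In the drawing Rh1-C6 and H6-O5 form while C6-H6 breaks. Energies and geometries were computed with OrbMol v2, a neural network potential. At the start Rh1 bears pentamethylcyclopentadienyl and acetate. We also read N4, the amide nitrogen with its methoxy group, on the metal, and O2 as the acetate oxygen attached to Rh1, with O5 free. The charges drawn on the metal and on its ring cancel, and the complex is neutral. At the start C6 touches Rh1, though no bond is drawn. C6 sits on the pyridine ring, beside the carbon bearing the amide.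

The forecaster saw the drawing, the kind of step and a note on the starting form, and no number. It reasoned that O5 was free and basic, and that with C6 already touching Rh1 the costly opening of a chelate and the approach of the pyridine had largely been paid for in the starting minimum. What remained, it judged, was mostly the proton shift itself, through a six-membered arrangement of Rh1, O2, the acetate carbon, O5, H6 and C6. The forming five-membered metallacycle looked only modestly strained, and C6, on an electron-poor pyridine, seemed to carry a fairly acidic H6 and to promise a strong bond to the metal. The methoxy group on N4 was taken to keep Rh1 electrophilic, and the chlorobenzyl arm to stand aside as a spectator. It therefore looked for a low to moderate barrier and a saddle point fairly late in metal-carbon bonding, with H6 roughly shared between C6 and O5.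

Now we open the calculation. OrbMol v2 aims to copy ωB97M-V/def2-TZVPD; a small network taught at this level on similar steps corrected the electronic energies. The electronic energies contain no zero-point energy, while a hydrogen moves in this step. The zero is the starting minimum, in gas-phase electronic energy. We find a climb of 13.3 kcal/mol to the saddle point. The path started from a single starting conformer. The barrier starts from the form with a free carboxylate arm, not from the chelate. The end lies at -0.8 kcal/mol against the start, which counts as level.

Rh1-C6 goes from 2.56 Å at the outset to 2.20 Å at the top and to 2.04 Å at the finish. At the outset C6-H6 is 1.08 Å, at the top 1.34 Å, and at the top H6-O5 is 1.33 Å, at the finish 0.98 Å. The angle C6-H6-O5 is 162° at the top, and at the top the angle O2-Rh1-C6 comes to 101°. The angle N4-Rh1-C6 runs from 79° at the top to 78° at the finish. We track the bonds that stay. At the top Rh1-N4 is 2.03 Å; it is 2.04 Å at the outset and 2.03 Å at the finish. At the top Rh1-O2 measures 2.11 Å; it is 2.07 Å at the outset and 2.20 Å at the finish.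

We now hold the forecast against these numbers. On the barrier the forecaster said 12.0 kcal/mol, which is 1.3 kcal/mol too low. The guess of 2.20 Å for Rh1-C6 at the saddle met the computed value. For C6-H6 in the transition structure the forecast was 1.33 Å, 0.01 Å too short.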